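Which groups sit on the reacting atoms of `N#C/[CH:6]=[CH:3]/[CH:1]=[CH2:4].c1ccc([C:5](c2ccccc2)=[S:9])cc1>>N#C[C@@H:6]1[CH:3]=[CH:1][CH2:4][C:5](c2ccccc2)(c2ccccc2)[S:9]1`? C6, one end of the diene `[CH2:4]=[CH:1]/[CH:3]=[CH:6]/C#N`, carries a cyano group and one hydrogen; C4, the other end, is a methylene end; and C5 of `[S:9]=[C:5](c1ccccc1)c1ccccc1` carries two phenyl groups and is double-bonded to S9. The step drawn here, read from left to right, is a hetero-Diels-Alder reaction of a diene with a thiocarbonyl compound.

What lies between the two ends of the diene? You find an open chain of four carbons in the order C6, C3, C1, C4, with double bonds between C6 and C3 and between C1 and C4. The inner carbons C3 and C1 each carry one hydrogen.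

And on the right? The product `N#C[C@@H:6]1[CH:3]=[CH:1][CH2:4][C:5](c2ccccc2)(c2ccccc2)[S:9]1` is a single ring of six atoms: S9, C6, C3, C1, C4 and C5. Which bonds are new? Two bonds form: C4-C5 joins the methylene end to the thiocarbonyl carbon, and C6-S9 joins the carbon with the cyano group to sulfur. What is gone? You lose the three double bonds of the left side: C5-S9 drops to a single bond, C3-C6 drops to a single bond and C4-C1 drops to a single bond, while C1-C3 rises to a double bond. C6 is a stereocentre in the product, drawn with one configuration.

The geometries come from B3LYP-D3(BJ)/def2-SVP and stay the same at both levels; a reaction energy is the difference between the separate, relaxed molecules of the two sides; all energies are electronic energies in the gas phase. At B3LYP-D3(BJ)/def2-SVP this step's reaction energy is -25.1 kcal/mol; at B3LYP-D3(BJ)/def2-TZVP it is -19.0 kcal/mol: a shift of +6.1 kcal/mol. Over 160 counted steps of this class, the median shift is +5.4 kcal/mol and eight of ten fall between +4.4 kcal/mol and +6.3 kcal/mol; this step is among those counted and lies inside that span. On a further step of the class, the class's rule gives that step's reaction energy at B3LYP-D3(BJ)/def2-TZVP as the one at B3LYP-D3(BJ)/def2-SVP plus 5.4 kcal/mol, allowing 1.0 kcal/mol, that span's farthest reach from its median; what the margin covers is the shift's spread among the counted steps, not the error of either level. For this step the rule yields -25.1 kcal/mol plus 5.4 kcal/mol, that is -19.7 kcal/mol, where B3LYP-D3(BJ)/def2-TZVP gives -19.0 kcal/mol, 0.7 kcal/mol away, inside the margin; without the median shift the two values lie 6.1 kcal/mol apart. This step's reaction energy is better taken from ωB97M-V/def2-TZVP, which on the same geometries gives -30.6 kcal/mol.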